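Which bonds have to be made and which have to be broken on the way across `C/[N:6]=[C:3](\c1ccc(-c2cccc(Cl)c2)cc1)[N:8]=[N+:1]=[N-:5]>>C[n:6]1[c:3](-c2ccc(-c3cccc(Cl)c3)cc2)[n:8][n:1][n:5]1`?

As drawn, from left to right, this step is an azide-tetrazole ring closure.

Let us start with the one new bond. N6-N5 has to be made, and it is the only bond marked as forming. As drawn, no bond has to be broken: every change apart from this new link is a change of bond type between atoms that are already joined. C3-N8 rises to a double bond when the product is written with alternating single and double bonds, and N6-C3 and N8-N1 each drop to a single bond.

Now look at what each side holds. There is one molecule on each side. The reactant is an open chain with five atoms in its reacting part, running N6, C3, N8, N1, N5. N6 is an imine nitrogen, double-bonded to the carbon C3. The azide group hangs from that same carbon: N8 is its attached atom, N1 is its middle atom with a formal plus charge, and N5 is its end atom with a formal minus charge.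

The product is a tetrazole, a five-membered ring of one carbon and four nitrogens, and it has no formal charge on any atom.

As for the substituents, N6 carries a methyl group. C3 carries a benzene ring, which bears at its para position a second benzene ring with a chlorine meta to the link.

Throughout this class one molecule becomes another; a single level serves throughout, B3LYP-D3(BJ)/def2-SVP in the gas phase, for geometries and harmonic frequencies too; both reaction energies are differences between the reactant and the product, each at its lowest located minimum, product side less reactant side.

The electronic reaction energy of this step, -18.2 kcal/mol, becomes -16.4 kcal/mol with zero-point energy: the correction amounts to +1.8 kcal/mol.

Every vibration keeps some energy even at absolute zero, its zero-point energy; no molecule is gained or lost here, so the correction reflects stiffer or softer vibrations, not more or fewer of them.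

Across all classes, over 14,077 computed steps in which one molecule becomes another (none larger than 26 non-hydrogen atoms), the median correction is 0.0 kcal/mol, four in five from -0.9 kcal/mol to +1.8 kcal/mol; for any such step of a class not counted here the electronic reaction energy stands as the estimate; margin 1.8 kcal/mol.

In this class by itself 401 steps are counted: a median correction of +1.0 kcal/mol, with four in five from +0.9 kcal/mol to +1.7 kcal/mol; this step's own correction lies over that range.

With the class known, add 1.0 kcal/mol to a further step's electronic reaction energy to get the one with zero-point energy, with a margin of 0.7 kcal/mol (how far that range reaches from its median); both margins are on the correction between the two kinds of energy, neither on the level's own error.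

On this step the coarser rule adds nothing: -18.2 kcal/mol against -16.4 kcal/mol computed, 1.8 kcal/mol apart, inside the coarser rule's margin of 1.8 kcal/mol.

Worked with the class's median, -18.2 kcal/mol plus 1.0 kcal/mol comes to -17.2 kcal/mol, 0.8 kcal/mol from the computed -16.4 kcal/mol, outside the class's margin of 0.7 kcal/mol; the nearer estimate is the class's.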